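Look at what sits around the reacting atoms in this step, `CCC[S@@:5](=[O:4])[S:3][CH3:9]>>CCC[S:5][OH:4].[S:3]=[CH2:9]`: S5 carries a propyl chain and a doubly bonded O4, and S3 links S5 to C9, a methyl carbon that bears H9. As drawn, from left to right, this step is a syn elimination of a thiosulfinate over five centres, giving a thiocarbonyl compound and a sulfenic acid. Which molecules stand on the two sides? On the left you have one, the thiosulfinate `CCC[S@@:5](=[O:4])[S:3][CH3:9]`, with S5 drawn in a defined configuration. On the right you have two: the sulfenic acid `CCC[S:5][OH:4]`, with a hydroxyl group on S5, and the thiocarbonyl compound `[CH2:9]=[S:3]`, a methylene carbon C9 joined to S3. What is new on the product side? You find the H9-O4 bond, which forms as H9 passes from C9 to O4. What is gone? H9-C9 breaks, and S3-S5 breaks. Now look at the links that remain: S5-O4 drops to a single bond, and C9-S3 rises to a double bond. One set of geometries, optimised at B3LYP-D3(BJ)/def2-SVP, serves both levels; each reaction energy is taken between the separate, relaxed molecules of the two sides; electronic energies in the gas phase are used throughout. At B3LYP/def2-SVP this step's reaction energy is 15.8 kcal/mol; at B3LYP-D3(BJ)/def2-SVP it is 21.8 kcal/mol; the shift is +6.0 kcal/mol. Over 96 counted steps of this class, the shift has a median of +7.7 kcal/mol, eight of ten from +6.2 kcal/mol to +8.9 kcal/mol; among those counted, this step lies under that span. Given a further step of the class, its reaction energy at B3LYP/def2-SVP plus 7.7 kcal/mol stands for the one at B3LYP-D3(BJ)/def2-SVP, give or take 1.5 kcal/mol, that span's farthest reach from its median; it is the shift's spread that the margin measures: how near either level comes to the true value is another matter. On this step: 15.8 kcal/mol plus 7.7 kcal/mol gives 23.5 kcal/mol; at B3LYP-D3(BJ)/def2-SVP the calculation gives 21.8 kcal/mol; the difference, 1.7 kcal/mol, is outside the margin; if the 7.7 kcal/mol is left out, the gap comes to 6.0 kcal/mol.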